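`COC(=O)[C:1]1=[C:5](c2ccoc2)[C@@H:3]2CC[C@H:8]1[C:9]2=[O:7]`

The bonds to settle are C3-C9 and C8-C9, in the reaction `COC(=O)[C:1]1=[C:5](c2ccoc2)[C@@H:3]2CC[C@H:8]1[C:9]2=[O:7]>>COC(=O)[C:1]1=[CH:8]CC[CH:3]=[C:5]1c1ccoc1.[C-:9]#[O+:7]`. Both break, and no bond forms between atoms that are unbonded in the reactant. These two bonds are the ones that hold C9 in the skeleton, and C9 carries O7 as a ketone.

What are the molecules? The reactant `COC(=O)[C:1]1=[C:5](c2ccoc2)[C@@H:3]2CC[C@H:8]1[C:9]2=[O:7]` is a bridged bicyclic ketone. Its six-membered carbocycle runs through C1, C5, C3, two methylene groups and C8, and C9 spans this ring as a one-atom bridge between C3 and C8. The products are `COC(=O)C1=CCCC=C1c1ccoc1`, a six-membered ring with two carbon-carbon double bonds, and `[C-]#[O+]`, carbon monoxide. As drawn, from left to right, this step is a cheletropic loss of carbon monoxide from a cyclic ketone to a diene.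

What stands on and beside the reacting atoms? C3 and C8 are the bridgeheads. Each bears one hydrogen and a methylene group of the ring, and each is bonded to C9. C3 is also bonded to C5, and C8 to C1. C1 and C5 are the two alkene carbons of the reactant. C1 bears the methyl ester group, and C5 bears a furan ring, attached through a ring carbon that is not bonded to the ring oxygen. The ester group therefore stands next to C8, and the furan ring next to C3.

What becomes of the other bonds? C9 leaves with O7 as one molecule. The drawing goes from the double bond of the ketone to the triple bond of carbon monoxide, with a formal minus charge on C9 and a formal plus charge on O7. In the ring that stays behind, C3-C5 rises to a double bond, C1-C8 rises to a double bond, and C5-C1 drops to a single bond. The diene therefore has the ester group and the furan ring on its two inner carbons, C1 and C5, while its outer carbons, C8 and C3, each keep one hydrogen. The two methylene groups are drawn alike on both sides.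

At B3LYP-D3(BJ)/def2-SVP in the gas phase: electronic energies, counted from the minimum at the reactant end of the path; a bond's progress is the share made of its change in Wiberg bond order between the path's two ends. 37.7 kcal/mol is the barrier, +11.1 kcal/mol the reaction energy. At the saddle point C3-C9 measures 2.16 Å (bond order 0.35) and C8-C9 measures 2.07 Å (bond order 0.41).

At the saddle point the two breaking bonds have come 58% of their way on the mean; its class, 389 steps computed alike, has a median of 58%, with eight of ten from 56% to 60%: this step lies inside that span. Cut in two at their median reaction energy, +28.9 kcal/mol, these steps stand so: the less uphill half has its saddle points at a median of 57%, the other half at 58%: within a point of each other: in this class the two halves do not part; this step is of the less uphill half. Beside two other classes computed alike, from the most downhill on, each with its median reaction energy and the median of how far the bonds have come at its saddle points: a [4+2] cycloaddition of an alpha-oxoketene with an alkyne to a 4H-pyran-4-one, 292 steps: -58.4 kcal/mol, 24%; a rearrangement of an isocyanide to a nitrile, 195 steps: -19.3 kcal/mol, 61%; this step's class, 389 steps: +28.9 kcal/mol, 58%. On a next step of this step's class allow for 2 points to either side of the class's median: eight of ten or more of its steps lie within that.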